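`C/[N:3]=[CH:5]/[CH:8]=[C:6](/c1ncco1)[CH3:4]`

Note to self on this one. N3 carries a methyl group and is double-bonded to C5. At the other end of the chain, C6 carries the oxazole ring and the methyl carbon C4, and C4 holds H4. The step as drawn: `C/[N:3]=[CH:5]/[CH:8]=[C:6](/c1ncco1)[CH3:4]>>C[NH:3]/[CH:5]=[CH:8]\[C:6](c1ncco1)=[CH2:4]`.

As drawn, from left to right, this step is a [1,5] sigmatropic shift of hydrogen from a methyl group, cis to the imine carbon and facing the lone pair of nitrogen, to the nitrogen of a 1-azadiene, giving a dienamine.

H4-N3 forms and H4-C4 breaks. Along the chain, C4-C6 rises to a double bond and C8-C5 rises to a double bond, while C6-C8 drops to a single bond and C5-N3 drops to a single bond.

From the structures the forecaster reasoned that a nitrogen would take the hydrogen more willingly than a carbon. It mistakenly judged the methyl carbon-hydrogen bond strong and unactivated; that bond is allylic, and so activated. That nitrogen should pull the barrier down, and that supposedly strong bond should push it back up. The forecaster reasoned that the carbon-hydrogen bond would stretch before the nitrogen-hydrogen contact became significant, so H4-C4 should change before H4-N3. The path was expected to run in a single stage through one transition state. At that transition state H4 should sit roughly midway between C4 and N3, and the transition state should be central.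

Conventions for these notes: unless something else is named, an energy here is an electronic energy at B3LYP-D3(BJ)/def2-SVP in the gas phase and a barrier is counted from the minimum at the reactant end of the path. Also, the bond orders are of Wiberg's kind, in the IAO basis.

Take H4, sitting between N3 and C4: at 25% of the stretch of the path in which the bonds change, the electronic energy at B3LYP-D3(BJ)/def2-SVP in the gas phase is 15.9 kcal/mol above the minimum at the reactant end of the path, with H4-N3 at 1.66 Å (bond order 0.13), H4-C4 at 1.12 Å (0.79).

Where on the stretch does the transition state lie? 46% of the stretch of the path in which the bonds change lies before the transition state.

How far have the two bonds gone by then? The blind forecast that the transition state would be central holds: at the transition state the two forming and breaking bonds stand, on average, at 53% of their change in bond order; under 40% counts as early and over 60% as late, so it is central; the per cent of the stretch measures something else, the place on the way.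

Now the height of the saddle point. The calculation gives a barrier that comes to 30.2 kcal/mol above the minimum at the reactant end of the path, in electronic energy at ωB97M-V/def2-TZVP//B3LYP-D3(BJ)/def2-SVP in the gas phase. Next to it stands a barrier that comes to 26.5 kcal/mol above the minimum at the reactant end of the path, in electronic energy at B3LYP-D3(BJ)/def2-SVP in the gas phase. The blind forecast of 31.0 kcal/mol for the barrier in electronic energy above the minimum at the reactant end of the path at B3LYP-D3(BJ)/def2-SVP in the gas phase was 4.5 kcal/mol too high.

Which of H4-C4 and H4-N3 changes first? The blind forecast that H4-C4 would change before H4-N3 along the path stays open: the calculation does not settle it. H4-C4 and H4-N3 are about equally far along at the transition state. For the bond to C4, H4-C4 has made half of its change by 44% of the stretch of the path in which the bonds change. For the bond to N3, H4-N3 has made half of its change by 46% of that stretch.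

The blind forecast that the path would run in one stage holds: the path runs in one stage.

Next, H4-N3 and H4-C4 once again: at 49% of the stretch of the path in which the bonds change, the electronic energy at B3LYP-D3(BJ)/def2-SVP in the gas phase is 26.1 kcal/mol above the minimum at the reactant end of the path, with H4-N3 at 1.26 Å (bond order 0.52), H4-C4 at 1.46 Å (0.37).

The point at 49% of that stretch is not the path's end: its energy stands 21.3 kcal/mol above the minimum at the product end of the path. The step comes with a 4.8 kcal/mol reaction energy between the minima at the two ends of the path, in electronic energy at B3LYP-D3(BJ)/def2-SVP in the gas phase.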